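`CC(=O)OC[C@:8]1([F:3])[N:9]=[N:7]1`

Look at the ring first, and take the drawing as it stands. The starting molecule carries a ring of three atoms: one carbon, C8, and two nitrogens, N9 and N7, joined to each other by a double bond. C8 bears two further groups. One is a fluorine, F3, bonded straight to the ring carbon. The other is a methylene group, and that methylene carries the oxygen of an acetate ester. And the two nitrogens? They carry nothing beyond the ring. Here is the step as drawn: `CC(=O)OC[C@:8]1([F:3])[N:9]=[N:7]1>>CC(=O)OC[C:8][F:3].[N:9]#[N:7]`

As drawn, from left to right, this step is a loss of dinitrogen from a diazirine to a carbene.

What has to change? C8-N9 breaks and C8-N7 breaks, so the carbon keeps its fluorine and its methylene, and the two nitrogens leave as one molecule. The saddle point and the minima on both sides were optimised at B3LYP-D3(BJ)/def2-SVP, and every other level you meet today is a single point on those geometries.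

That leaves two open questions for you. How high is the barrier on this path? And how far does that number differ from level to level? Before any number, one convention: energies are given in electronic energy at B3LYP-D3(BJ)/def2-SVP in the gas phase and a barrier is counted from the reactant at its lowest located minimum, unless something else is named.

What does a change of level do to this barrier? Here is the first move away from the geometry's own level: set against B3LYP-D3(BJ)/def2-SVP, ωB97X-D/def2-SVP//B3LYP-D3(BJ)/def2-SVP raises the barrier, counted from the reactant at its lowest located minimum, by 6.4 kcal/mol; both barriers are in electronic energy in the gas phase. Keep that functional and take the next basis set: set against B3LYP-D3(BJ)/def2-SVP, ωB97X-D/def2-TZVP//B3LYP-D3(BJ)/def2-SVP raises the barrier, counted from the reactant at its lowest located minimum, by 1.7 kcal/mol; both barriers are in electronic energy in the gas phase. Then comes another functional on that same basis set: set against B3LYP-D3(BJ)/def2-SVP, ωB97M-V/def2-TZVP//B3LYP-D3(BJ)/def2-SVP moves the barrier, counted from the reactant at its lowest located minimum, by 0.0 kcal/mol: the two values count as about the same; both barriers are in electronic energy in the gas phase.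

So how high is the barrier itself? For the loss of the two nitrogens, the calculation gives a barrier of 34.4 kcal/mol above the reactant at its lowest located minimum, in electronic energy at B3LYP-D3(BJ)/def2-SVP in the gas phase. Taken in the same order, the next value is a barrier of 40.8 kcal/mol above the reactant at its lowest located minimum, in electronic energy at ωB97X-D/def2-SVP//B3LYP-D3(BJ)/def2-SVP in the gas phase. After it stands a barrier of 36.1 kcal/mol above the reactant at its lowest located minimum, in electronic energy at ωB97X-D/def2-TZVP//B3LYP-D3(BJ)/def2-SVP in the gas phase. The list closes with a barrier of 34.4 kcal/mol above the reactant at its lowest located minimum, in electronic energy at ωB97M-V/def2-TZVP//B3LYP-D3(BJ)/def2-SVP in the gas phase.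

Now the two ends of the step, and you can take them in the same order. The starting point is a reaction energy of 11.8 kcal/mol between the separate, relaxed molecules of the two sides, in electronic energy at B3LYP-D3(BJ)/def2-SVP in the gas phase. Next comes a reaction energy of 14.5 kcal/mol between the separate, relaxed molecules of the two sides, in electronic energy at ωB97X-D/def2-SVP//B3LYP-D3(BJ)/def2-SVP in the gas phase. The third entry is a reaction energy of 8.2 kcal/mol between the separate, relaxed molecules of the two sides, in electronic energy at ωB97X-D/def2-TZVP//B3LYP-D3(BJ)/def2-SVP in the gas phase. The fourth is a reaction energy of 5.4 kcal/mol between the separate, relaxed molecules of the two sides, in electronic energy at ωB97M-V/def2-TZVP//B3LYP-D3(BJ)/def2-SVP in the gas phase.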